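Read the groups at the reacting atoms straight off the drawing: `C#[C:2][C:3](=C)[N:8]=[CH2:6]>>C=[C:3]=[N+:8]=[CH-:6].C#[CH:2]`. What sits on C3? It carries the ethynyl group through C2, a methylene end and N8. N8 is joined by a double bond to C6, and C6 is a methylene end of its own, with H6 as one of its two hydrogens. The bonds that change in this step: a carbon-hydrogen bond forms, a carbon-carbon bond breaks, a carbon-hydrogen bond breaks and a carbon-nitrogen single bond becomes a double bond; the members of its class, steps that start from one molecule, drawn from two public data sets and recomputed here, share this pattern. For the class it counts which bonds change and which of them share an atom, nothing else in the molecule; no member has more than 9 non-hydrogen atoms. What is the starting molecule, `C#[C:2][C:3](=C)[N:8]=[CH2:6]`? It is one open chain, with a carbon-carbon triple bond at one end and a carbon-nitrogen double bond at the other, and you count C3 and N8 as the two atoms between C2 and C6. Where does H6 go? It goes from one end of that stretch to the other: C6-H6 breaks and C2-H6 forms. What links the ethynyl group to the rest? That link is C3-C2, and C3-C2 breaks. With H6 on it, that group leaves as ethyne, `C#C`. The other product, `[CH-:6]=[N+:8]=[C:3]=C`, is a new open chain: C3-N8 rises to a double bond, and C3 now bears two double bonds, one to its methylene end and one to N8. N8 bears a formal positive charge, and C6, with one hydrogen left, a formal negative charge. Both barriers count from the minimum at the reactant end of the path, at B3LYP-D3(BJ)/def2-SVP, with geometries and harmonic frequencies of that level, as an ideal gas at 298.15 K and 1 atm; in this class one molecule passes through the saddle point. Zero-point energy, thermal enthalpy and entropy all change on the way up; the first two changes, and minus the temperature times the third, make the electronic barrier a free energy of activation. The electronic barrier of this step, 75.8 kcal/mol, becomes 71.7 kcal/mol in free energy: the correction amounts to -4.1 kcal/mol. The entropy term alone comes to -0.5 kcal/mol: a single molecule keeps its translation and nearly all its rotation on the way to the saddle point. Among 38 steps of this class the correction runs from -7.3 kcal/mol to -3.7 kcal/mol in four cases of five, with -5.9 kcal/mol as its median; the step told here lies inside that range. To estimate a further step of this class, take 5.9 kcal/mol off its electronic barrier and expect to be within 2.2 kcal/mol, as for at least four in five counted steps. On this step the rule predicts 69.9 kcal/mol, the calculation finds 71.7 kcal/mol, 1.8 kcal/mol away, inside the margin.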